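I start with what hangs on the reacting atoms in `F[C:2]([CH:8]=[CH2:5])=[CH2:6].C/[N:9]=[CH:3]/C1CC1>>C[N:9]1[CH2:5][CH:8]=[C:2](F)[CH2:6][C@H:3]1C1CC1`. Fluorine sits on C2. C6 is the methylene end right beside it, and C5 is the methylene end at the far side, joined through C8. On the other partner, the imine carbon C3 carries the cyclopropyl group and N9 carries a methyl group. I commit to the drawn changes. C6-C3 forms. C5-N9 forms. C3-N9 drops to a single bond, C6-C2 and C8-C5 each drop to a single bond, and C2-C8 gains double-bond character. The product has a ring of six atoms.

The step drawn here, read from left to right, is a hetero-Diels-Alder reaction of a diene with a heterodienophile.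

How hard should this be? The forecaster reasoned that imines were weak dienophiles. It reasoned that this one brought no conjugating acceptor. The diene would also have to pay to reach the right shape, and the fluorine should make that slightly worse. The forecaster concluded that these costs would all go into the barrier.

What about the energy released? The forecaster reasoned that two pi bonds would be traded for two new sigma bonds. It expected less release than in an all-carbon case because the carbon-nitrogen pi bond was comparatively strong. It also expected some penalty from eclipsing in the new ring.

Now I fix my convention. Unless something else is named, barriers are counted from the separated molecules and given in electronic energy, in the gas phase, at ωB97M-V/def2-TZVP//B3LYP-D3(BJ)/def2-SVP. The transition state computed for this step is the endo one; the exo one lies lower in energy. For the saddle point, the calculation has a barrier of 26.0 kcal/mol above the separated molecules, in electronic energy at ωB97M-V/def2-TZVP//B3LYP-D3(BJ)/def2-SVP in the gas phase. The blind forecast of 27.0 kcal/mol for the barrier in electronic energy above the separated molecules at ωB97M-V/def2-TZVP//B3LYP-D3(BJ)/def2-SVP in the gas phase proved 1.0 kcal/mol too high, which counts as a hit.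

I go through the kinds of energy one at a time. With zero-point energy, the climb comes to a barrier of 27.7 kcal/mol above the separated molecules, in electronic energy with zero-point energy at ωB97M-V/def2-TZVP//B3LYP-D3(BJ)/def2-SVP in the gas phase. Enthalpy comes next, and I note a barrier of 26.8 kcal/mol above the separated molecules, in enthalpy at ωB97M-V/def2-TZVP//B3LYP-D3(BJ)/def2-SVP in the gas phase. Free energy brings a barrier of 41.0 kcal/mol above the separated molecules, in free energy (harmonic, 1 atm) at ωB97M-V/def2-TZVP//B3LYP-D3(BJ)/def2-SVP in the gas phase.

The soft vibrations need a decision. The treatment of low modes after Grimme gives each vibration an entropy between that of a harmonic oscillator and that of a free rotor, the softer the vibration the closer to the rotor, while zero-point energy and enthalpy stay harmonic. That treatment yields a barrier of 41.4 kcal/mol above the separated molecules, in free energy (low modes after Grimme, 1 atm) at ωB97M-V/def2-TZVP//B3LYP-D3(BJ)/def2-SVP in the gas phase.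

The standard state is the next choice. The harmonic treatment then gives a barrier of 39.1 kcal/mol above the separated molecules, in free energy (harmonic, 1 M) at ωB97M-V/def2-TZVP//B3LYP-D3(BJ)/def2-SVP in the gas phase. The Grimme treatment gives a barrier of 39.5 kcal/mol above the separated molecules, in free energy (low modes after Grimme, 1 M) at ωB97M-V/def2-TZVP//B3LYP-D3(BJ)/def2-SVP in the gas phase.

Where do I count from? So far I have started from the separated molecules. The other start is the complex of the two partners. From there I write down a barrier of 28.7 kcal/mol above the complex of the two partners, in electronic energy at ωB97M-V/def2-TZVP//B3LYP-D3(BJ)/def2-SVP in the gas phase. The same start also carries a barrier of 31.7 kcal/mol above the complex of the two partners, in free energy (low modes after Grimme, 1 M) at ωB97M-V/def2-TZVP//B3LYP-D3(BJ)/def2-SVP in the gas phase.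

Where does the step lead? The two sides have a reaction energy that comes to -33.0 kcal/mol between the separate, relaxed molecules of the two sides, in electronic energy at ωB97M-V/def2-TZVP//B3LYP-D3(BJ)/def2-SVP in the gas phase. The blind forecast of -26.0 kcal/mol for the reaction energy in electronic energy between the separate, relaxed molecules of the two sides at ωB97M-V/def2-TZVP//B3LYP-D3(BJ)/def2-SVP in the gas phase proved 7.0 kcal/mol too high. The path has a reaction energy that comes to -28.9 kcal/mol between the minima at the two ends of the path, in electronic energy at ωB97M-V/def2-TZVP//B3LYP-D3(BJ)/def2-SVP in the gas phase. It also has a reaction energy that comes to -26.8 kcal/mol between the minima at the two ends of the path, in electronic energy at B3LYP-D3(BJ)/def2-SVP in the gas phase.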